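`COC(=O)[C:3](C#N)=[N+:5]=[N-:6].CS[CH:2]=[CH2:9]>>COC(=O)[C@@:3]1(C#N)[N:5]=[N:6][C@H:2](SC)[CH2:9]1` The drawing joins two molecules: a diazo compound whose carbon also bears a methyl ester group and a cyano group, and a vinyl sulfide with a methylthio group on one alkene carbon. Two bonds form, C3-C9 and N6-C2, and a five-membered ring with a nitrogen-nitrogen double bond results. In the calculation, where the path begins, the two partners lie side by side in one complex.

Reactant end of the path, transition state, product end: in that order, the Wiberg orders (IAO basis, at B3LYP-D3(BJ)/def2-SVP) of the bonds that change: C3-C9 0.00, 0.37, 0.98; N6-C2 0.00, 0.36, 0.97; C3-N5 1.27, 1.14, 0.88; C9-C2 1.92, 1.48, 0.98; N5-N6 2.48, 2.27, 1.99. The synchronicity at the transition state is 0.99: it is counted only over the bonds that form or break (C3-C9 and N6-C2), not over those that only change their order, and 1 would mean that all of them have gone through the same share of their change in bond order.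

The IAO charges on the labelled atoms, at B3LYP-D3(BJ)/def2-SVP, in e, again at the reactant end of the path, the transition state and the product end: C3 -0.14, -0.05, 0.01; N5 0.27, 0.10, -0.10; N6 -0.01, -0.05, -0.08; C9 -0.31, -0.28, -0.26; C2 -0.24, -0.25, -0.12. N5 is the central nitrogen of the diazo group, drawn with a formal positive charge between the diazo carbon and the terminal nitrogen, and among the labelled atoms N5 has become more negative by 0.17 e on the way to the transition state, more than any other. In the product drawing the same nitrogen carries no formal charge and sits in the ring, singly bonded to the carbon that holds the ester and cyano groups and doubly bonded to its nitrogen neighbour. Added up over the changing bonds that end at one atom, the Wiberg orders at the reactant end of the path, at the transition state and at the product end come to: N5 (C3-N5 and N5-N6): 3.75, 3.41, 2.87, at the transition state neither lowest nor highest by as much as 0.10. For the closure of the ring of five reacting atoms through the transition state with the ester carbonyl group s-cis to the C3-N5 bond, the computation gives a barrier in electronic energy above the separated molecules at ωB97M-V/def2-TZVP//B3LYP-D3(BJ)/def2-SVP in the gas phase that comes to 20.7 kcal/mol.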